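The question: in the step `C#[C:1]/[C:7](=[CH:5]/O)[NH2:2]>>C#[C:1][CH:5](O)[C-:7]=[NH2+:2]`, which bonds change, how far apart do two kinds of calculation place its barrier, and what is to be allowed for on a next step of its class?

C5-C1 has to be made and C7-C1 has to be broken, while C7-N2 and C7-C5 change in bond order. The steps of its class are taken from two public data sets and computed anew: those in which the same pattern of bonds between the same elements forms, breaks and changes in order.

The reactant is a single neutral open-chain molecule with six heavy atoms and no ring. Four carbons run in a row, and C7 is the branching point of the molecule: it bears the amino group through N2, the ethynyl group through C1, and a double bond to C5. C5 carries the hydroxyl group and one hydrogen. C1 is the inner carbon of the ethynyl group, joined by a triple bond to an unlabelled terminal carbon that bears a hydrogen.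

One molecule gives one molecule, and nothing is lost or taken up. The ethynyl group changes its point of attachment from C7 to the neighbouring carbon C5, and its triple bond stays as drawn. C7-C5 drops to a single bond and C7-N2 rises to a double bond. At the saddle point C1, C5 and C7 form a ring of three atoms, and C7-N2 lies outside that ring.

In the product, C5 is a saturated carbon bearing four different substituents: hydrogen, hydroxyl, ethynyl and C7. C7 now has two neighbours and a formal negative charge, and N2, with its two hydrogens, has a formal positive charge. No hydrogen changes its atom.

Geometries from B3LYP-D3(BJ)/def2-SVP; on them electronic energies in the gas phase, barriers from the minimum at the reactant end of the path. This step's barrier is 61.8 kcal/mol at B3LYP/def2-SVP and 61.8 kcal/mol at B3LYP-D3(BJ)/def2-SVP: it moves by 0.0 kcal/mol. Its class, 116 steps computed alike, has a median of -0.1 kcal/mol for that change, with eight of ten from -0.6 kcal/mol to +0.3 kcal/mol: this step lies inside that span. Between B3LYP/def2-SVP and B3LYP-D3(BJ)/def2-SVP the class's median move is small, -0.1 kcal/mol: on a next step of this class computed alike it is the allowance that counts: 0.5 kcal/mol around the barrier at B3LYP/def2-SVP with the median added, as in eight of ten or more of these steps. For this step too the sum came within the allowance: 61.7 kcal/mol, 0.1 kcal/mol from its barrier at B3LYP-D3(BJ)/def2-SVP; with nothing added the two barriers lie 0.0 kcal/mol apart; this step is one of the 116 steps counted.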